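Two reactions as drawn, the cyclobutyl member: `C1CC([CH2:4][CH2:9][O:3][CH:5]=[O:6])C1>>[OH:6][CH:5]=[O:3].C1CC([CH:4]=[CH2:9])C1`; the 4-(methoxycarbonyl)phenyl member: `COC(=O)c1ccc([CH2:4][CH2:9][O:3][CH:5]=[O:6])cc1>>COC(=O)c1ccc([CH:4]=[CH2:9])cc1.[O:3]=[CH:5][OH:6]`. As drawn, from left to right, either reaction is an ester pyrolysis (syn elimination of an acid from a carboxylic or carbonic ester).

One thing differs between the two structures: the group on C4. In the cyclobutyl member, C4 carries a ring of four carbons, attached through one ring carbon. In the 4-(methoxycarbonyl)phenyl member, C4 carries a benzene ring, and that ring has a methyl ester group at the position opposite C4.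

The rest of the drawing is shared. Each molecule is a formate ester: C4 is bonded to H4 and to C9, C9 is the methylene carbon on the ester oxygen O3, O3 is bonded to the formyl carbon C5, and C5 carries the carbonyl oxygen O6.

The bond changes are the same in both reactions. H4 moves from C4 to O6, so H4-C4 breaks and H4-O6 forms. C9-O3 breaks as well. C4-C9 rises to a double bond, O3-C5 rises to a double bond, and C5-O6 drops to a single bond. At the transition state the reacting atoms form a ring of six atoms: C4, H4, O6, C5, O3 and C9.

The changed group stands directly on C4, an atom that loses its bond to H4, and it is outside that ring. The products are formic acid, with the former H4 on O6 and O3 as the carbonyl oxygen, and an alkene with C4 and C9 as its double-bond carbons: `C=CC1CCC1` from the cyclobutyl member, `C=Cc1ccc(C(=O)OC)cc1` from the 4-(methoxycarbonyl)phenyl member.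

The numbers compared are electronic energies in the gas phase; both members' barriers are counted from the reactant at its lowest located minimum; at 1.0 kcal/mol or less a gap counts as too close to call; both levels are asked on one set of geometries, optimised at B3LYP-D3(BJ)/def2-SVP. At B3LYP-D3(BJ)/def2-SVP the barrier is 49.3 kcal/mol for the cyclobutyl member and 45.1 kcal/mol for the 4-(methoxycarbonyl)phenyl member, a gap of 4.2 kcal/mol with the 4-(methoxycarbonyl)phenyl member as the lower. At ωB97M-V/def2-TZVP, the cyclobutyl member has a barrier of 53.0 kcal/mol and the 4-(methoxycarbonyl)phenyl member one of 49.8 kcal/mol; the 4-(methoxycarbonyl)phenyl member's is the lower by 3.2 kcal/mol. Set against B3LYP-D3(BJ)/def2-SVP, ωB97M-V/def2-TZVP moves the cyclobutyl member's barrier by +3.7 kcal/mol and the 4-(methoxycarbonyl)phenyl member's by +4.7 kcal/mol: the gap (the 4-(methoxycarbonyl)phenyl member's barrier less the cyclobutyl member's) goes from -4.2 kcal/mol to -3.2 kcal/mol and so moves by 1.0 kcal/mol. Across 154 counted pairs of 164 reactions in this class, barriers move by 4.7 kcal/mol in the median, gaps by 0.6 kcal/mol, each taken without its sign; in eight of ten pairs the gap moves by 1.1 kcal/mol at most; where the gap is called at B3LYP-D3(BJ)/def2-SVP, in 102 pairs, the order holds at ωB97M-V/def2-TZVP in 92, turns in none and is too close to call in 10; this pair is one of those counted. For a further pair of this class, the gap at B3LYP-D3(BJ)/def2-SVP carries over to ωB97M-V/def2-TZVP as it is, within 1.1 kcal/mol in eight cases of ten; the barriers themselves move at least twice as far: 4.7 kcal/mol in the median against 0.6 kcal/mol; the 1.1 kcal/mol comes from the spread of the gaps' moves and holds nothing of the error of either level. The gap of this pair moves by 1.0 kcal/mol, which lies within the 1.1 kcal/mol of eight in ten; the 4-(methoxycarbonyl)phenyl member has the lower barrier at B3LYP-D3(BJ)/def2-SVP and at ωB97M-V/def2-TZVP alike: the order holds.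

How often such an estimate holds was counted on some computed cases of the class; for further cases it may hold less often.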